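Student: How far along its path does the saddle point of `C[C:8](=[CH2:9])[CH-:3][N+:2](C)=[CH2:1]>>C[C:8]1=[CH:3][N:2](C)[CH2:1][CH2:9]1` lie, and where does that put this step among its like?

Tutor: Start with the bonds. C1-C9 is the one new bond that has to be made, between the two methylene ends of the reactant. Three further bonds change their order, and none comes apart. The chain that carries them runs C1, N2, C3, C8, C9. The step drawn here, read from left to right, is a 1,5-electrocyclisation of a C-vinyl azomethine ylide. Now read the reactant along that chain. C1 is a methylene end, doubly bonded to N2. N2 carries the formal positive charge and a methyl group, and it is singly bonded to C3. C3 carries one hydrogen and the formal negative charge. C3 is singly bonded to C8, and C8 carries a methyl group and is doubly bonded to C9, the second methylene end. The molecule as a whole is neutral, with its two formal charges on neighbouring atoms. The two ends of the chain, C1 and C9, bear hydrogens alone. The methyl groups sit one atom in from those ends: one on N2, next to C1, and one on C8, next to C9. C3 stands between N2 and C8 and bears its hydrogen and no other group.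

In the step, C1-C9 forms and closes the chain on itself. In the same step N2-C1 drops to a single bond, C8-C9 drops to a single bond, and C3-C8 rises to a double bond. The two formal charges are gone in the product `C[C:8]1=[CH:3][N:2](C)[CH2:1][CH2:9]1`. That product is a neutral five-membered ring with one nitrogen and one carbon-carbon double bond in it. Walk round it: N2 holds its methyl group and is bonded to C1 and C3; C1 and C9 are now two neighbouring methylene groups; C8 holds its methyl group and the double bond to C3, which still bears its single hydrogen. The two methyl groups are those of the reactant, and neither end of the old chain carries a new group. How much of C1-C9 stands at the saddle point?

Energies are electronic, at B3LYP-D3(BJ)/def2-SVP in the gas phase, counted from the minimum at the reactant end of the path; how far a bond has come means the share made of its change in Wiberg bond order between the path's two ends. 10.8 kcal/mol up to the saddle point, -39.1 kcal/mol from end to end of the path. The saddle point in numbers: C1-C9 2.47 Å (bond order 0.44). 33%: so far the forming bond has come at the saddle point; over 95 steps of the class, computed alike, the median is 31%, and the middle eight tenths run from 30% to 33%: this step lies at the upper edge of that span, within a point of its end. These steps split at their median reaction energy, -40.9 kcal/mol: the more downhill half has its saddle points at a median of 31%, the other half at 32%: within a point of each other: in this class the two halves do not part; this step is of the less downhill half. Three classes computed alike, in the order of their median reaction energies, each with that median and with the median of how far the bonds have come at its saddle points: this step's class, 95 steps: -40.9 kcal/mol, 31%; a 1,3-dipolar cycloaddition of a nitrone to a nitrile, 57 steps: -16.6 kcal/mol, 40%; a 1,3-shift of a silyl group from nitrogen to oxygen, 90 steps: +4.7 kcal/mol, 50%. Eight of ten or more of the steps of this step's class keep within 2 points of its median; allow for as much on a next step of the class.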